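Student: How much does the barrier of this step depend on the level of theory?

Tutor: Start with the structures, `C/[CH:4]=[CH:7]/[CH:8]=[CH2:1].CN(C)C(=O)[C:9]#[C:6]C(F)(F)F>>CN(C)C(=O)[C:9]1=[C:6](C(F)(F)F)[CH2:1][CH:8]=[CH:7][C@@H:4]1C`, and with what sits on the reacting atoms. C1 is the methylene end of the diene chain, and C4, at the other end of that chain, carries a methyl group. On the alkyne, C9 carries the dimethylamide group through its carbonyl carbon, and C6 carries the trifluoromethyl group. Two bonds form, C1-C6 and C4-C9, so the methylene end meets the carbon with the trifluoromethyl group, and the methyl-bearing end meets the carbon with the amide. C1-C8 and C7-C4 each drop to a single bond, and C8-C7 rises to a double bond. C6-C9 is drawn triple on the left and double on the right.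

As drawn, from left to right, this step is a Diels-Alder reaction with an alkyne as the dienophile. Turning an acyl group about its bond to the alkyne carbon can give more than one saddle point, and only one of them is given here, so its barrier is not shown to be the lowest; a check of eight reactions of amide, aldehyde, trifluoromethyl ketone and diester alkynes (b3lyp-d3bj with def2-svp, up to five starts each) found two to four, the two lowest about the same in height on six, close on two.

At the saddle point of the calculation, the reacting atoms form a ring of six atoms. That saddle point and the minima on both sides were optimised at B3LYP-D3(BJ)/def2-SVP, and every other level here is a single point on those structures. Two questions are open. How high is the barrier at the level of the geometry, and what is the reaction energy there? What do the single points give for this same saddle point?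

Unless something else is named, an energy here is an electronic energy at B3LYP-D3(BJ)/def2-SVP in the gas phase and a barrier is counted from the separated molecules. For this step the calculation has a barrier of 5.7 kcal/mol at B3LYP-D3(BJ)/def2-SVP in the gas phase, in electronic energy, above the separated molecules. Between the two sides lies a reaction energy of -70.5 kcal/mol at B3LYP-D3(BJ)/def2-SVP in the gas phase, in electronic energy, between the separate, relaxed molecules of the two sides.

Take B3LYP-D3(BJ)/6-31G(d) next, a change of basis set alone. This single point gives a barrier of 5.0 kcal/mol at B3LYP-D3(BJ)/6-31G(d)//B3LYP-D3(BJ)/def2-SVP in the gas phase, in electronic energy, above the separated molecules. For the two sides it has a reaction energy of -70.4 kcal/mol at B3LYP-D3(BJ)/6-31G(d)//B3LYP-D3(BJ)/def2-SVP in the gas phase, in electronic energy, between the separate, relaxed molecules of the two sides. With B3LYP-D3(BJ)/def2-SVP as the reference, B3LYP-D3(BJ)/6-31G(d)//B3LYP-D3(BJ)/def2-SVP moves the barrier, counted from the separated molecules, by no more than 0.7 kcal/mol, in electronic energy in the gas phase: the two values count as about the same.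

The remaining single point gives a barrier of 7.7 kcal/mol at PBE0-D3(BJ)/def2-TZVP//B3LYP-D3(BJ)/def2-SVP in the gas phase, in electronic energy, above the separated molecules. The two sides are separated by a reaction energy of -71.7 kcal/mol at PBE0-D3(BJ)/def2-TZVP//B3LYP-D3(BJ)/def2-SVP in the gas phase, in electronic energy, between the separate, relaxed molecules of the two sides. With B3LYP-D3(BJ)/def2-SVP as the reference, PBE0-D3(BJ)/def2-TZVP//B3LYP-D3(BJ)/def2-SVP gives a barrier, counted from the separated molecules, that is 2.0 kcal/mol higher, in electronic energy in the gas phase.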